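`CS[C:8]([O:6][C@@H:7](C(F)(F)F)[CH2:1]C)=[S:2]`

The bonds to settle are H1-S2, H1-C1 and C7-O6, and the drawing of the step names them: `CS[C:8]([O:6][C@@H:7](C(F)(F)F)[CH2:1]C)=[S:2]>>C/[CH:1]=[CH:7]\C(F)(F)F.CS[C:8](=[O:6])[SH:2]`. As drawn, from left to right, this step is a Chugaev elimination.

The starting material is one molecule, `C[CH2:1][C@@H:7]([O:6][C:8](=[S:2])SC)C(F)(F)F`. Its C7 is a stereocentre and carries one hydrogen, the trifluoromethyl group, O6 and C1. Next door, C1 is a methylene carbon: it carries a methyl group, H1 and a second hydrogen. O6 links C7 to C8, and C8 holds S2 by a double bond and also carries a methylsulfanyl group. So O6 and S2 both stand on C8, and H1 stands on the carbon next to the one that holds O6.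

Two molecules come out. One is the alkene `C/[CH:1]=[CH:7]\C(F)(F)F`, drawn with its methyl group and its trifluoromethyl group on the same side of the double bond. The other is `CS[C:8](=[O:6])[SH:2]`, in which C8 holds O6 by a double bond and S2 by a single bond, with the former H1 now on S2. No atom in any of the three molecules bears a formal charge.

Now the changes, atom by atom. H1 moves from carbon to sulfur: H1-C1 breaks and H1-S2 forms. C7-O6 breaks, and that parts the carbon chain from the piece built around C8. C1-C7 rises to a double bond, the one in the alkene. O6-C8 rises to a double bond. C8-S2 drops to a single bond. Two bonds break, one forms, and three others change order, all in the same step.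

The groups on the reacting atoms stay where they are drawn. The trifluoromethyl group stays on C7, the methyl group stays on C1, and the methylsulfanyl group stays on C8. C7 keeps its hydrogen and C1 keeps its remaining one, so each alkene carbon ends up with one hydrogen and one carbon group. The stereocentre at C7 is gone in the products. In the calculation, the reacting atoms at the saddle point form a ring of six atoms: H1, S2, C8, O6, C7 and C1.

A bond's progress is the share made of its change in Wiberg bond order from end to end of the path; the energies, electronic, in the gas phase, at B3LYP-D3(BJ)/def2-SVP, count from the minimum at the reactant end of the path. The barrier comes to 40.1 kcal/mol, the reaction energy to +7.4 kcal/mol. The saddle point has H1-S2 at 1.78 Å (bond order 0.33), H1-C1 at 1.25 Å (bond order 0.56) and C7-O6 at 2.02 Å (bond order 0.34). On the mean the three forming and breaking bonds have come 45% of their way at the saddle point; the 110 steps of its class computed alike show a median of 46%, eight of ten between 41% and 50%: this step lies inside that span. These steps split at their median reaction energy, +5.0 kcal/mol: the less uphill half has its saddle points at a median of 44%, the other half at 47%: in this class the bonds have come less far at the saddle points of the less uphill steps; this step is of the more uphill half. Beside two other classes computed alike, from the most downhill on, each with its median reaction energy and the median of how far the bonds have come at its saddle points: a 1,3-dipolar cycloaddition of an azomethine imine to an alkyne, 58 steps: -58.4 kcal/mol, 24%; a 1,3-dipolar cycloaddition of a nitrile sulfide to a carbonyl group, 56 steps: -23.5 kcal/mol, 32%; this step's class, 110 steps: +5.0 kcal/mol, 46%. In this step's class the bonds have come within 5 points of the class's median in eight of ten or more of the steps: so much to allow for on a next step of the class; less far the less uphill that next step is. On the same geometries the more reliable ωB97M-V/def2-TZVP gives this step a barrier of 47.1 kcal/mol. At ωB97M-V/def2-TZVP the median reaction energy for the 1,3-dipolar cycloaddition of a nitrile sulfide to a carbonyl group would be about -36 kcal/mol in place of -23.5 kcal/mol.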